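`COC(=O)[C:6]1=[C:1](C(F)(F)F)[C@@H:2]2[C:11](=O)[O:8][C@H:10]1[CH:5]=[CH:7]2`

The bonds at stake, from C2-C11 and C10-O8 to C1-C6 and C7-C5, can all be read from the labelled reaction `COC(=O)[C:6]1=[C:1](C(F)(F)F)[C@@H:2]2[C:11](=O)[O:8][C@H:10]1[CH:5]=[CH:7]2>>O=[C:11]=[O:8].COC(=O)[c:6]1[cH:10][cH:5][cH:7][cH:2][c:1]1C(F)(F)F`. As drawn, from left to right, this step is a retro-Diels-Alder loss of carbon dioxide from the bicyclic adduct of a 2-pyrone and an alkyne.

The reactant is a bicyclic lactone with two bridgehead carbons, C2 and C10, each bearing one hydrogen. Three bridges of two atoms join them. In one bridge, C1 and C6 are joined by a double bond; C1 is bonded to C2 and bears the trifluoromethyl group, and C6 is bonded to C10 and bears the methyl ester group. In another, C7 and C5 are joined by a double bond; C7 is bonded to C2, C5 is bonded to C10, and each bears one hydrogen. In the remaining bridge, C11 is bonded to C2 and carries the carbonyl oxygen, and O8 links C11 to C10. Any two bridges close a six-membered ring, which gives one ring of six carbons and two lactone rings.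

Two bonds break, C2-C11 and C10-O8, and each of them ends at a bridgehead carbon. No new bond forms between atoms that are unbonded in the reactant. Within the ring of six carbons, C2-C7, C2-C1, C5-C10 and C10-C6, drawn single in the reactant, gain double-bond character, while C7-C5 and C1-C6, drawn double, become bonds of a benzene ring. O8-C11, drawn single, rises to a double bond. The products are carbon dioxide, with C11 doubly bonded to both its oxygens, and a benzene ring on the six carbons, with the ester group on C6, the trifluoromethyl group on the neighbouring C1, and one hydrogen on each of C2, C7, C5 and C10.

B3LYP-D3(BJ)/def2-SVP for energies, geometries and harmonic frequencies alike, an ideal gas at 298.15 K and 1 atm; in this class one molecule passes through the saddle point, and barriers count from the reactant at its lowest located minimum. A Gibbs free energy of activation adds to the electronic barrier the changes in zero-point energy, thermal enthalpy and, times minus the temperature, entropy. A correction of -1.8 kcal/mol leads from 15.2 kcal/mol in electronic energy to 13.4 kcal/mol in free energy. The entropy term alone comes to -0.1 kcal/mol: a single molecule keeps its translation and nearly all its rotation on the way to the saddle point. In the 163 reactions counted for this class the median correction is -1.9 kcal/mol, four in five from -2.2 kcal/mol to -1.5 kcal/mol; here it lies inside that range. What to try on a further reaction of the class: take off 1.9 kcal/mol, allow a margin of 0.4 kcal/mol; at least four cases in five stayed inside that. Here: 13.3 kcal/mol with the median correction, 13.4 kcal/mol by the calculation: 0.1 kcal/mol apart, inside the margin.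

How often such an estimate holds was counted on some computed cases of the class; for further cases it may hold less often.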